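Question: for the loss of methane from `CC(C)/N=N\O`, how high is the barrier at each level applied to the saddle point, and by how much does each of the other levels differ from the one that gave the geometry?

Answer. With labels the step reads `C[CH:6](/[N:4]=[N:1]\O)[CH3:5]>>C[C-:6]=[N+:4]=[N:1]O.[CH4:5]`. In the reactant `C[CH:6](/[N:4]=[N:1]\O)[CH3:5]`, C6 carries four groups: the hydrogen H6, the methyl carbon C5, a second methyl group that takes no part, and the nitrogen N4. N4 is doubly bonded to N1, and N1 bears a hydroxyl group. The products are `C[C-:6]=[N+:4]=[N:1]O` and methane, `[CH4:5]`. Methane holds H6 and C5, and both sat on C6. C6-H6 breaks, C6-C5 breaks, and C5-H6 forms. C6, now drawn with a negative formal charge, keeps one methyl group, and C6-N4 rises to a double bond; N4 is drawn with a positive formal charge. At the saddle point the three atoms C6, C5 and H6 form a ring, and the changing bond C6-N4 lies outside it.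

The saddle point and the minima on both sides of it were optimised at B3LYP-D3(BJ)/def2-SVP; the other two levels are single points on those structures. How high is the barrier at each level? As a convention, what follows is electronic energy at B3LYP-D3(BJ)/def2-SVP in the gas phase wherever nothing else is named, with each barrier counted from the minimum at the reactant end of the path. For this extrusion the geometry's own level yields a barrier of 77.4 kcal/mol in electronic energy above the minimum at the reactant end of the path at B3LYP-D3(BJ)/def2-SVP in the gas phase. The first set of single points leads to a barrier of 84.6 kcal/mol in electronic energy above the minimum at the reactant end of the path at M06-2X/def2-TZVP//B3LYP-D3(BJ)/def2-SVP in the gas phase. The second set leads to a barrier of 85.3 kcal/mol in electronic energy above the minimum at the reactant end of the path at ωB97M-V/def2-TZVP//B3LYP-D3(BJ)/def2-SVP in the gas phase.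

What does the step cost between its two end minima? The calculation finds a reaction energy in electronic energy between the minima at the two ends of the path at B3LYP-D3(BJ)/def2-SVP in the gas phase that comes to 46.9 kcal/mol. Next comes a reaction energy in electronic energy between the minima at the two ends of the path at M06-2X/def2-TZVP//B3LYP-D3(BJ)/def2-SVP in the gas phase that comes to 52.3 kcal/mol. Then comes a reaction energy in electronic energy between the minima at the two ends of the path at ωB97M-V/def2-TZVP//B3LYP-D3(BJ)/def2-SVP in the gas phase that comes to 53.9 kcal/mol.

Now the shifts, in the same order of levels. Set against B3LYP-D3(BJ)/def2-SVP, M06-2X/def2-TZVP//B3LYP-D3(BJ)/def2-SVP raises the barrier, counted from the minimum at the reactant end of the path, by 7.2 kcal/mol, both in electronic energy in the gas phase. Set against B3LYP-D3(BJ)/def2-SVP, ωB97M-V/def2-TZVP//B3LYP-D3(BJ)/def2-SVP raises the barrier, counted from the minimum at the reactant end of the path, by 7.9 kcal/mol, both in electronic energy in the gas phase.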